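Which bonds have to be made and broken in `O=[C:3]=[CH:1]/[CH:2]=[CH:8]\[CH:4]=[CH:7]/C1CCC1>>O=[C:3]1[CH:1]=[CH:2][CH:8]=[CH:4][C@H:7]1C1CCC1`?

The step drawn here, read from left to right, is a six-electron ring closure of a dienylketene to a cyclohexa-2,4-dienone.

One new bond has to be made, C3-C7, and no atom of the chain has to lose its link to a neighbour.

What does the open chain hold? The reactant is a ketene carrying a conjugated diene. C3 is double-bonded to the oxygen atom and also to C1. C1 is singly bonded to C2, C2 is double-bonded to C8, C8 is singly bonded to C4, and C4 is double-bonded to C7.

What sits at the two reacting atoms? C3 bears no hydrogen: its only neighbours are the oxygen atom and C1. C7 bears one hydrogen and the cyclobutyl group, and its third neighbour is C4.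

Which other bonds change as drawn? C3-C1, C2-C8 and C4-C7 each drop to a single bond. C1-C2 and C8-C4 each rise to a double bond.

What is new in the product? C3-C7 closes a ring of six carbon atoms. C3 is now a ring carbonyl carbon, and C7 is now a stereocentre bearing C3, C4, the hydrogen and the cyclobutyl group.

The two barriers told here count from the minimum at the reactant end of the path; in this class one molecule passes through the saddle point; all at B3LYP-D3(BJ)/def2-SVP, geometries and harmonic frequencies too, as an ideal gas at 298.15 K and 1 atm.

Three terms lead from the electronic barrier to the free energy of activation: zero-point energy, thermal enthalpy, and minus the temperature times the entropy, each as a change.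

In free energy the barrier of this step reads 12.7 kcal/mol, in electronic energy 11.3 kcal/mol: they differ by the correction, +1.4 kcal/mol.

66 steps of the class are counted: their median correction is +1.0 kcal/mol, and four of five run from +0.6 kcal/mol to +1.3 kcal/mol; this step's correction lies over that range.

On a further step of the class add 1.0 kcal/mol to the electronic barrier and keep a margin of 0.4 kcal/mol: that held in at least four of five counted steps.

Tried on this step: 11.3 kcal/mol and 1.0 kcal/mol add up to 12.3 kcal/mol; the calculation gives 12.7 kcal/mol: 0.4 kcal/mol off, inside the margin; the margin is the greater distance from the median to an end of the range, so a step past the end nearer the median may still fall inside it.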